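Two bonds change in `COc1ccc(C[S:9]C)cc1.C#C[CH2:5][Br:1]>>C#C[CH2:5][S@@+:9](C)Cc1ccc(OC)cc1.[Br-:1]`: S9-C5 forms and C5-Br1 breaks. The step drawn here, read from left to right, is a bimolecular alkylation of a sulfide by an alkyl halide to a sulfonium salt.

On the left, S9 is bonded to a methyl group and to a benzylic methylene carbon, and the ring of that benzyl group carries a methoxy group. C5 is a methylene carbon that stands between the alkyne and Br1. On the right, S9 holds three carbon groups and a positive formal charge, and Br1 stands alone as bromide with a negative formal charge. The alkyne and the ring keep their bonds as drawn.

Several questions stand open. How high is the barrier of this step? From which starting point is that height counted, and what becomes of the number when the starting point changes? What do other levels of theory make of the same saddle point?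

What follows is electronic energy at ωB97M-V/def2-TZVP on geometries from B3LYP-D3(BJ)/ma-def2-SVP (with p functions on hydrogen) in a conductor-like polarizable continuum model of acetonitrile wherever nothing else is named, with each barrier counted from the separated molecules; the geometries were optimised in that medium too. The step faces a barrier in electronic energy above the separated molecules at ωB97M-V/def2-TZVP//B3LYP-D3(BJ)/ma-def2-SVP (with p functions on hydrogen) in a conductor-like polarizable continuum model of acetonitrile that comes to 16.6 kcal/mol.

The separated molecules are one zero. The complex of the two partners is another, a minimum at the reactant end of the path. Counted from that complex, the step has a barrier in electronic energy above the complex of the two partners at ωB97M-V/def2-TZVP//B3LYP-D3(BJ)/ma-def2-SVP (with p functions on hydrogen) in a conductor-like polarizable continuum model of acetonitrile that comes to 19.1 kcal/mol.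

How far apart do the two zeros lie on the level of the geometries themselves? Counted from the complex of the two partners the barrier in electronic energy at B3LYP-D3(BJ)/ma-def2-SVP (with p functions on hydrogen) in a conductor-like polarizable continuum model of acetonitrile is 3.6 kcal/mol higher than counted from the separated molecules. The depth of the complex is no sharp number here: in a double-zeta basis close partners borrow each other's basis functions, and that lowers both the complex and the transition state by a few kcal/mol against the separated molecules.

What do other levels make of these same structures? Set side by side, the barrier in electronic energy above the separated molecules in a conductor-like polarizable continuum model of acetonitrile, always with the saddle point and the minima on both sides as optimised at B3LYP-D3(BJ)/ma-def2-SVP (with p functions on hydrogen), comes to 7.1 kcal/mol at B3LYP-D3(BJ)/ma-def2-SVP (with p functions on hydrogen), 7.7 kcal/mol at B3LYP-D3(BJ)/def2-TZVP, 16.6 kcal/mol at ωB97X-D/def2-TZVP and 16.6 kcal/mol at ωB97M-V/def2-TZVP.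

Where does the step lead, once S9-C5 stands and C5-Br1 is gone? The step has a reaction energy of -10.5 kcal/mol in electronic energy between the minima at the two ends of the path at ωB97M-V/def2-TZVP//B3LYP-D3(BJ)/ma-def2-SVP (with p functions on hydrogen) in a conductor-like polarizable continuum model of acetonitrile. It shows a reaction energy of -10.9 kcal/mol in electronic energy between the minima at the two ends of the path at B3LYP-D3(BJ)/ma-def2-SVP (with p functions on hydrogen) in a conductor-like polarizable continuum model of acetonitrile.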